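`[CH:1]#[N+:4][NH-:5].CCC(=O)[C:6](C)=[CH2:7]`

Five atoms make up the ring in which the bonds change: C1, N4, N5, C6 and C7. Before anything is claimed, the drawing has to be on the table: `[CH:1]#[N+:4][NH-:5].CCC(=O)[C:6](C)=[CH2:7]>>CCC(=O)[C@@:6]1(C)[NH:5][N:4]=[CH:1][CH2:7]1`. The step drawn here, read from left to right, is a 1,3-dipolar cycloaddition of a nitrile imine to an alkene. Partner A is `[CH:1]#[N+:4][NH-:5]`, which bears C1, N4 and N5, and partner B is `[CH2:7]=[C:6](C)C(=O)CC`, which bears C6 and C7.

What can be read off with certainty? Two bonds form, C1-C7 and N5-C6. C7-C6 drops to a single bond, and C1-N4 is drawn triple on the left and double on the right. C7 is a methylene end. C6 carries a methyl group and a carbonyl group, and that carbonyl group in turn carries an ethyl group. N4 bears a formal positive charge and N5 a formal negative one. What the drawing leaves open: do the two new bonds change in a single stage, and which one moves off the mark sooner? What does bending each partner cost?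

How long are the forming bonds at the saddle point? The optimised structure has C1-C7 at 2.23 Å and N5-C6 at 2.60 Å at the transition state. For comparison, the finished ring has C1-C7 at 1.51 Å at the product end of the path and N5-C6 at 1.49 Å.

A length is one measure; how far has each bond come in bond order? By bond order is meant the Wiberg bond order in the IAO basis, at B3LYP-D3(BJ)/def2-SVP. The calculation finds a C1-C7 bond order of 0.30 at the transition state and an N5-C6 bond order of 0.15. In terms of progress, C1-C7 has covered 29% of the way to its product bond order, and N5-C6 has covered 15% of the way to its product bond order. Along the path C1-C7 changes before N5-C6, and the path has a single stage.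

Where between the two ends does the saddle point lie? On average the two forming bonds stand at 22% of their change in bond order at the transition state, and the saddle point is early.

Now the energies. Here the level is ωB97M-V/def2-TZVP//B3LYP-D3(BJ)/def2-SVP in the gas phase, energies are told in electronic energy and a barrier is measured from the complex of the two partners, save where something else is named. Which pairing of frontier orbitals lies closer? The gap from the HOMO of partner A to the LUMO of partner B at B3LYP-D3(BJ)/def2-SVP, 5.0 eV, is smaller than the gap from the HOMO of partner B to the LUMO of partner A at B3LYP-D3(BJ)/def2-SVP, 6.1 eV. And the price of bending? The electronic distortion energy of partner B at B3LYP-D3(BJ)/def2-SVP in the gas phase, 4.3 kcal/mol, is smaller than that of partner A, 8.6 kcal/mol. Set against this cost is an electronic interaction energy of -13.2 kcal/mol between the two distorted partners at the transition state at B3LYP-D3(BJ)/def2-SVP in the gas phase.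

How high is the climb, then? The calculation gives a barrier that comes to 8.8 kcal/mol above the complex of the two partners, in electronic energy at ωB97M-V/def2-TZVP//B3LYP-D3(BJ)/def2-SVP in the gas phase. And where does the step end? The path closes with a reaction energy that comes to -60.5 kcal/mol between the minima at the two ends of the path, in electronic energy at ωB97M-V/def2-TZVP//B3LYP-D3(BJ)/def2-SVP in the gas phase.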